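Start with the drawing, 1,3-dioxolan-2-yl member first: `C[C:2](=[CH2:6])[C:9](F)=[CH2:8].C1COC(C[CH:1]=[O:5])O1>>C[C:2]1=[C:9](F)[CH2:8][C@H:1](CC2OCCO2)[O:5][CH2:6]1`. The fluoro member is the same step with its own aldehyde: `C[C:2](=[CH2:6])[C:9](F)=[CH2:8].FC[CH:1]=[O:5]>>C[C:2]1=[C:9](F)[CH2:8][C@H:1](CF)[O:5][CH2:6]1`. The partner in both is `[CH2:6]=[C:2](C)[C:9](=[CH2:8])F`, with a methyl group on C2 and a fluorine on C9. Its ends are C6 and C8, and the aldehyde brings C1 and O5. C8-C1 and C6-O5 form, which closes a ring of six atoms: C1, O5, C6, C2, C9, C8. C1-O5 drops to a single bond, C2-C6 and C8-C9 drop to single bonds, and C9-C2 rises to a double bond.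

The one change sits on the aldehyde. `[O:5]=[CH:1]CF` has a fluorine on the carbon next to C1. `O=CCC1OCCO1` has a 1,3-dioxolan-2-yl ring on that carbon, and the ring's oxygens sit two bonds from it. In both members the changed group stands next to a reacting atom.

The forecaster reasoned that a fluorine this close to C1 would pull density away from C1 and from O5. That should make the aldehyde a better acceptor toward the end of the diene. The forecaster expected the oxygens of the 1,3-dioxolan-2-yl group to withdraw too, with the effect on C1 diluted by the distance. It expected that group's size to cost something as well. The forecaster concluded that the fluoro member would have the lower barrier and guessed a size for the gap.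

Unless something else is named, an energy here is an electronic energy at ωB97M-V/def2-TZVP on geometries from B3LYP-D3(BJ)/def2-SVP in the gas phase and a barrier is counted from the separated molecules. On the direction of the effect, the blind forecast that the fluoro member would have the lower barrier holds: the barrier in electronic energy above the separated molecules at ωB97M-V/def2-TZVP//B3LYP-D3(BJ)/def2-SVP in the gas phase for the fluoro member, 21.6 kcal/mol, is lower than that for the 1,3-dioxolan-2-yl member, 25.0 kcal/mol. The blind forecast of 1.5 kcal/mol for the gap by which the fluoro member would lie below the other, both barriers taken in electronic energy above the separated molecules at ωB97M-V/def2-TZVP//B3LYP-D3(BJ)/def2-SVP in the gas phase, came out 1.9 kcal/mol too small, which counts as a hit. Put side by side, the barrier in electronic energy above the separated molecules at ωB97M-V/def2-TZVP//B3LYP-D3(BJ)/def2-SVP in the gas phase of the 1,3-dioxolan-2-yl member lies 3.4 kcal/mol above that of the fluoro member.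

Now the transition states. Bond orders are Wiberg bond orders in the IAO basis and charges are IAO charges, at B3LYP-D3(BJ)/def2-SVP. The changed group stands next to C1. The bond to ask about is C8-C1, then C6-O5 at the aldehyde oxygen. The optimised structures show C8-C1 at 1.99 Å and C6-O5 at 2.11 Å at the transition state of the fluoro member, and C8-C1 at 2.02 Å and C6-O5 at 2.06 Å at the transition state of the 1,3-dioxolan-2-yl member. Atom by atom, the two members are about the same in the C8-C1 distance, the charge on C8, the charge on C6, the charge on C1 and the charge on O5, all at the transition state. For C6-O5, C6-O5 at the transition state of the fluoro member, 2.11 Å, is longer than that bond at the transition state of the 1,3-dioxolan-2-yl member, 2.06 Å. Inside the fluoro member, C8-C1 is further along than C6-O5 at the transition state of the fluoro member. Along the path, the transition state is central in both members.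

Now where the step ends: the rings `CC1=C(F)C[C@H](CF)OC1` and `CC1=C(F)C[C@H](CC2OCCO2)OC1`. For the energy of that end, the reaction energy in electronic energy between the separate, relaxed molecules of the two sides at ωB97M-V/def2-TZVP//B3LYP-D3(BJ)/def2-SVP in the gas phase for the 1,3-dioxolan-2-yl member, -27.9 kcal/mol, is higher than that for the fluoro member, -30.3 kcal/mol. One more look at the two barriers: the barrier in electronic energy above the separated molecules at B3LYP-D3(BJ)/def2-SVP in the gas phase for the fluoro member, 15.2 kcal/mol, is lower than that for the 1,3-dioxolan-2-yl member, 17.9 kcal/mol.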